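What does this vinyldiazo compound become, and how far apart do two kinds of calculation put its barrier?

Begin with the drawing, where the reacting atoms carry labels: `COC(=O)[C:2]([C:5](C(F)F)=[CH2:3])=[N+:6]=[N-:7]>>COC(=O)[C:2]1=[C:5](C(F)F)[CH2:3][N:7]=[N:6]1`. As drawn, from left to right, this step is a 1,5-electrocyclisation of a vinyldiazo compound to a 3H-pyrazole.

C2 bears the methyl ester group and is doubly bonded to N6, and N6 is doubly bonded to the terminal nitrogen N7. N6 carries the formal positive charge, N7 the formal negative charge. The neighbour of C2 is C5, which bears the difluoromethyl group and a double bond to C3, a methylene end. The bond that forms is C3-N7, between the methylene end and the terminal nitrogen. C3-C5 drops to a single bond. C5-C2 rises to a double bond. New in the product is a five-membered ring of C2, C5, C3, N7 and N6, in which C3 is a ring methylene bonded to N7, C2 is singly bonded to N6, and neither nitrogen has a formal charge.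

Geometries from B3LYP-D3(BJ)/def2-SVP; on them electronic energies in the gas phase, barriers from the reactant at its lowest located minimum. At M06-2X/def2-TZVP this step's barrier is 34.8 kcal/mol, at ωB97M-V/def2-TZVP 31.2 kcal/mol: a move by -3.6 kcal/mol. Its class, 65 steps computed alike, has a median of -3.4 kcal/mol for that change, with eight of ten from -3.8 kcal/mol to -3.0 kcal/mol: this step lies inside that span. Take the barrier at M06-2X/def2-TZVP of a next step computed alike and add the median of its class; the barrier at ωB97M-V/def2-TZVP should lie within 0.4 kcal/mol of that: the sum lay that near in eight of ten or more of the steps counted. This step's own two misses: 3.6 kcal/mol with nothing added, 0.2 kcal/mol with the median added (31.4 kcal/mol against 31.2 kcal/mol); the second is within the allowance. This step belongs to the 65 steps counted.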